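How high is the barrier for this step? We turn to the drawing.

`[Pd:5](<-[P:6](C)(c1ccccc1)C)([C@@H:4]([CH2:3]c1ccccc1/C=C/C(c1cccc(N2CCNCC2)c1)=O)C(OC)=O)[Cl:1]>>[PdH:5]<-1(<-[P:6](C)(C)c2ccccc2)(<-[CH:3](=[CH:4]1C(=O)OC)c1c(cccc1)/C=C/C(c1cccc(N2CCNCC2)c1)=O)[Cl:1]`

Behind structures and energies stands OrbMol v2, a neural network potential. We take the starting form first and walk around the metal. The ligands of Pd5 at the start include dimethylphenylphosphine and chloride. The remaining ligand on Pd5 is the carbon chain, held through C4. C4 bears a methyl ester, and its neighbour C3 bears H3 and a benzene ring. That ring carries, on the adjacent position, an alkene leading to an aryl ketone, and the aryl ring of that ketone holds a piperazine ring. In the final form the chain sits side-on on Pd5 through both C3 and C4, and H3 sits on the metal by itself. What happens here is a beta-hydride elimination at palladium. Which atoms move? By the drawing, Pd5-H3 forms, and C3-H3 breaks; C3 joins Pd5 as part of the bound alkene. The enone arm and the piperazine stay as drawn across the step, and we leave them aside.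

The drawing leaves some matters open. Does H3 feel the metal before the step begins? At the start H3 and C3 are held by Pd5 in an agostic contact, which the drawing omits. How do the ligands stand around Pd5? At the start C4 stands across Pd5 from P6, at the end the former H3 from Cl1, and no rearranged form was examined. Where do the ester and the benzene ring end up on the new alkene? The bound alkene ends with its two groups on opposite sides of the double bond.

Now we follow the shape along the path, beginning with the hydrogen on its way across. C3-H3 moves from 1.22 Å in the first minimum to 1.68 Å in the transition structure. Pd5-H3 runs from 1.56 Å at the saddle point to 1.54 Å in the second minimum, and the angle C3-H3-Pd5 moves from 87° at the saddle to 70° in the second minimum. The carbon frame comes next, with the pair C3 and C4 turning from a chain link into an alkene. At the transition state C4-C3 reads 1.41 Å; it is 1.48 Å in the first minimum and 1.37 Å in the second minimum. The contacts between the metal and the chain follow. Pd5-C3 passes from 2.28 Å in the first minimum to 2.24 Å in the transition state. Pd5-C4 runs from 2.04 Å through 2.15 Å in the transition state to 2.26 Å. The other ligands on the metal take part as well. Pd5-P6 runs from 2.34 Å through 2.28 Å at the saddle point to 2.25 Å, and in the first minimum Pd5-Cl1 is 2.31 Å, at the saddle point 2.36 Å, in the second minimum 2.39 Å.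

For the energies we first look at the level behind them. OrbMol v2 imitates ωB97M-V/def2-TZVPD, and a small network taught at this level on like steps corrected the electronic energies. Electronic energies contain no zero-point energy, and a hydrogen moves in this step. Values are gas-phase electronic energy, measured from the starting form. Going forward, the step has an activation barrier of 1.8 kcal/mol. A single initial conformer stands behind the barrier. The second minimum sits 1.3 kcal/mol below the first. One barrier of the step, forward or back, lies near the method's error. We draw a box around this one step on the board. Only this one step of the cycle was computed.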